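Take the bonds that have to be made and broken in `C[C:1]#[N+:4][O-:3].FC(F)(F)[N:8]=[CH2:9]>>C[C:1]1=[N:4][O:3][CH2:9][N:8]1C(F)(F)F`: C1-N8 and O3-C9 have to form, and no bond has to break. As drawn, from left to right, this step is a 1,3-dipolar cycloaddition of a nitrile oxide to an imine.

What are the two molecules? On the left you have `C[C:1]#[N+:4][O-:3]`, the nitrile oxide. Its carbon C1 carries a methyl group and a triple bond to N4; N4 carries a formal positive charge and is joined to O3, which carries a formal negative charge. The partner is `[CH2:9]=[N:8]C(F)(F)F`, the imine. Look at its two ends: N8 carries the trifluoromethyl group, and C9 is a methylene end with two hydrogens, joined to N8 by a double bond.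

Which atom meets which? The carbon end of the nitrile oxide, C1, meets the imine nitrogen N8, and the oxygen end, O3, meets the methylene carbon C9. And the multiple bonds? C1-N4 drops to a double bond, and N8-C9 drops to a single bond. At the saddle point the reacting atoms form a ring of five atoms: C1, N4, O3, C9 and N8.

What is new in `C[C:1]1=[N:4][O:3][CH2:9][N:8]1C(F)(F)F`? You now have a five-membered ring, closed by the new bonds C1-N8 and O3-C9. C1 bears the methyl group, N8 bears the trifluoromethyl group, C9 bears its two hydrogens between O3 and N8, and the formal charges on N4 and O3 are gone.

On geometries from B3LYP-D3(BJ)/def2-SVP throughout: electronic energies in the gas phase, with barriers from the separated molecules. This step's barrier is 10.6 kcal/mol at M06-2X/def2-TZVP and 7.8 kcal/mol at ωB97M-V/def2-TZVP: it moves by -2.8 kcal/mol. Of its class 57 steps are computed alike: for them that move has a median of -2.5 kcal/mol, and eight of ten lie between -3.3 kcal/mol and -1.6 kcal/mol: this step lies inside that span. For a next step of this class computed alike: add the class's median to the barrier at M06-2X/def2-TZVP and allow for 0.9 kcal/mol: in eight of ten or more of these steps the sum lay that near the barrier at ωB97M-V/def2-TZVP. This step's own sum, 8.1 kcal/mol, misses its barrier at ωB97M-V/def2-TZVP by 0.3 kcal/mol: within the allowance; with nothing added the two barriers lie 2.8 kcal/mol apart; this step is one of the 57 steps counted.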